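The forecaster's first thought on seeing `[c:8]1(c2cc([nH]c2nc(Sc2cccnc2)n1)CC)[Cl:1].C[NH:5]C>>S(c1cccnc1)c1n[c:8]([NH+:5](C)C)c2cc([nH]c2n1)CC.[Cl-:1]` was that two neutral molecules would have to give an ammonium centre and a chloride ion, with the proton staying on N5.

As drawn, the step is an attack of a neutral amine at a heteroaryl carbon that bears chlorine.

What would set the barrier? The forecaster reasoned that the ring nitrogen next to C8 and the second nitrogen across the ring could take up negative charge and so activate C8. It argued that the sulfur-linked pyridyl group would add a mild inductive pull. The fused pyrrole ring was thought to work the other way, donating density through its nitrogen lone pair. The ethyl group was thought to add slightly to that donation. The forecaster judged that dimethylamine would be a good nucleophile, but it reasoned that the attack would have to pay for charge separation. In the gas phase the forecaster expected nothing to stabilise that separation beyond the attraction between the developing ions. The forecaster concluded that pre-association of the amine would recover only a small part of these costs, and that the barrier should carry the rest.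

What should the transition state look like? The forecaster reasoned that it should be fairly late because the ionic product side would be poorly stabilised. It argued that much charge separation would have to build up before the system could proceed. The forecaster expected C8-N5 to be nearly formed at that point, only modestly beyond a normal single bond to an ammonium nitrogen. It expected C8-Cl1 to be clearly stretched, with chloride beginning to leave.

How high is the barrier in the calculation? In what comes next, values are gas-phase electronic energy, measured from the separate molecules. The neural network potential OrbMol v2 provided the geometries and energies. For this step the calculation arrives at a barrier that comes to 14.0 kcal/mol. The blind forecast of 33.0 kcal/mol for the barrier lies 19.0 kcal/mol over the calculated value. A single starting conformer underlies the barrier.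

What of the new bond? The charges and the Wiberg bond orders were computed with GFN2-xTB. The saddle point carries C8-N5 with a bond order of 0.55 in the transition state. The optimised structures give a C8-N5 distance of 1.47 Å at the end of the path and a C8-N5 distance of 1.74 Å in the transition structure. The forecast of 1.65 Å for C8-N5 is 0.09 Å shorter than the calculated value.

The bond to chlorine is the remaining question. The saddle point carries C8-Cl1 with a bond order of 0.84. The computed structures show C8-Cl1 of length 1.73 Å at the reactant end and a C8-Cl1 distance of 1.84 Å in the transition state. The guess of 2.30 Å for C8-Cl1 is 0.46 Å longer than the calculated value. The potential was fitted to ωB97M-V/def2-TZVPD. A shift fitted to DFT on steps of this kind lowered the energy of the saddle point by three tenths of a kcal/mol.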